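`CC[C:1]1=[CH:3][C@H:5]2[N:8]=[N:10][C@:9]1(C)[N:4]=[N:2]2`

Bonds to break here are C9-N4 and N2-C5, with none to make between atoms that start apart, as drawn: `CC[C:1]1=[CH:3][C@H:5]2[N:8]=[N:10][C@:9]1(C)[N:4]=[N:2]2>>CC[c:1]1[c:9](C)[n:10][n:8][cH:5][cH:3]1.[N:2]#[N:4]`.

The step drawn here, read from left to right, is a retro-Diels-Alder loss of dinitrogen from the bicyclic adduct of an azine and an alkyne.

The left side is one molecule, `CC[C:1]1=[CH:3][C@H:5]2[N:8]=[N:10][C@:9]1(C)[N:4]=[N:2]2`, a cage of three six-membered rings. Its bridgeheads are C5 and C9, and three two-atom bridges run between them: one of carbon, C1 with C3, and two of nitrogen, N8 with N10 and N2 with N4. Each bridge is drawn with a double bond. C9 carries a methyl group and C5 a hydrogen, and both are drawn as stereocentres. In the carbon bridge, C1 bears an ethyl group and C3 a hydrogen.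

The right side is two molecules. One is dinitrogen, `[N:2]#[N:4]`, made of the N2 and N4 bridge: N4-N2, a double bond on the left, is a triple bond on the right. The other is `CC[c:1]1[cH:3][cH:5][n:8][n:10][c:9]1C`, a pyridazine whose ring runs C1, C9, N10, N8, C5, C3. C9-N10, C5-N8, C5-C3 and C9-C1, drawn single on the left, are ring bonds of the pyridazine, and so are N8-N10 and C1-C3, drawn double on the left. Neither C5 nor C9 is a stereocentre on the right.

In this class one molecule becomes two; energies, geometries and harmonic frequencies alike come from B3LYP-D3(BJ)/def2-SVP, gas phase; each reaction energy is the difference between the separate, relaxed molecules of the two sides: what the product side has, less what the reactant side has; each species counts as an ideal gas at 1 atm, 298.15 K.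

This step has an electronic reaction energy of -59.1 kcal/mol; in free energy it stands at -72.3 kcal/mol: a correction of -13.2 kcal/mol.

-12.3 kcal/mol is the entropy term by itself: splitting one molecule into two trades vibration for translation and rotation; the remaining -0.9 kcal/mol of the correction comes from zero-point energy and thermal enthalpy.

Whatever the class, over 8,144 computed steps in which one molecule becomes two, the largest with 24 non-hydrogen atoms, the median correction is -15.1 kcal/mol, four in five from -17.1 kcal/mol to -13.3 kcal/mol; a step of an unknown class can go by this: take 15.1 kcal/mol off its electronic reaction energy, give or take 2.0 kcal/mol. The margin is too narrow for some kinds of splitting, though, which take off about 18 kcal/mol.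

-13.4 kcal/mol is the median correction of 44 counted steps of this one class; four in five of them lie from -14.2 kcal/mol to -13.1 kcal/mol; the step told here stands inside that range.

Knowing the class sharpens the estimate: take 13.4 kcal/mol off the electronic reaction energy of a further step to reach the one in free energy, margin 0.8 kcal/mol, that range's farthest reach from its median; the margins told here describe the correction's spread, not the reaction energy's accuracy.

For this step the coarser estimate is -74.2 kcal/mol, the computed value -72.3 kcal/mol: 1.9 kcal/mol away, inside the coarser rule's margin of 2.0 kcal/mol.

The class's rule yields -59.1 kcal/mol less 13.4 kcal/mol, that is -72.5 kcal/mol, and leaves 0.2 kcal/mol to the computed -72.3 kcal/mol: inside the class's margin of 0.8 kcal/mol; on this step the class's rule is the closer of the two.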